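`CCN(c1nc([n:9][c:10]2[c:7](-[c:3]3[c:5]([Cl:4])cc(c(F)[cH:1]3)OC)[c:6]([CH3:8])nn21)C)CC`

We begin with a fused bicycle, a five-membered ring sharing an edge with a six-membered ring, and a benzene ring joined to it by the bond from C7 to C3.

`CCN(c1nc([n:9][c:10]2[c:7](-[c:3]3[c:5]([Cl:4])cc(c(F)[cH:1]3)OC)[c:6]([CH3:8])nn21)C)CC`

The six-membered ring carries a diethylamino group and a methyl group, and the benzene ring carries a fluorine, a methoxy group and a chlorine. The moving part is C7-C3. What happens here is the passage of two linked aromatic rings through a common plane. We follow the turn about C7-C3 and watch each edge of the two rings as they pass. OrbMol v2 (a neural network potential) yielded both geometries and energies.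

The forecaster, seeing only the drawing and the motion, counted one heavy ortho group on the benzene ring, the chlorine on C5, and set it against the methyl group on C6, while the neighbour of C10, N9, offered a lone pair in place of a bulky group. Those two groups, the forecaster reasoned, had to push the rings well out of plane at the minimum, while some conjugation between the electron-rich five-membered ring and the benzene ring kept the twist short of perpendicular. The forecaster judged this flat form the harder of the two planar arrangements, with the chlorine pressed straight against the methyl group, and took the opposite edge as benign, perhaps even gaining a weak attraction between the hydrogen on C1 and the nitrogen. Then came the reliefs: the five-membered ring splayed its outer bonds wider than a six-membered ring did, the methyl group and the chlorine could bend in the plane, C7-C3 could stretch, and regained conjugation paid back a little. Even so, the forecaster held the contact between two heavy groups to be severe and placed this passage well above the other planar one.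

Back at the board, we lay out the edges first. Around C7-C3, C6 bears a methyl group, C10 belongs to a fused ring, C1 bears a hydrogen and C5 bears a chlorine. In the flat form C10 lines up with C1, and C6 with C5. Now we take the geometry. In the first minimum the angle between the two ring planes is about 55°, at the saddle point 0°, in the second minimum about 60°. For the twist at the start the forecast came to 60°, about 5° too wide. The dihedral angle C10-C7-C3-C5 is 180° in the transition structure. C7-C3 moves from 1.47 Å through 1.50 Å in the transition state to 1.47 Å. The angle C10-C7-C3 passes from 126° in the first minimum to 122° at the saddle and to 126° in the second minimum. Where C10 passes C1, the nearest approach is N9···H1 at 1.99 Å. At the saddle point, where C6 meets C5, H8···Cl4 is down to 2.65 Å. The potential approximates ωB97M-V/def2-TZVPD. We now move to the energies. Gas-phase electronic energy is meant, counted from the starting minimum. On the board this passage carries a barrier of 11.8 kcal/mol. The path began from one initial conformer. On the barrier the forecaster offered 10.0 kcal/mol, which is 1.8 kcal/mol too low. End minus start comes to 0.2 kcal/mol, and the two count as level. The passage with C10 facing C5 was not computed.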